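`C[n:3]1[n:2][n:7][c:1](-c2ccc(-c3ccc([N+](=O)[O-])cc3)o2)[n:9]1`

A methyl group sits on N3 and a furan ring sits on C1 of the tetrazole in `C[n:3]1[n:2][n:7][c:1](-c2ccc(-c3ccc([N+](=O)[O-])cc3)o2)[n:9]1>>C[N-:3][N+:9]#[C:1]c1ccc(-c2ccc([N+](=O)[O-])cc2)o1.[N:2]#[N:7]`. The step drawn here, read from left to right, is a loss of dinitrogen from a 2-substituted tetrazole to a nitrile imine. The tetrazole is a five-membered ring of four nitrogens and one carbon. Its atoms run N3, N2, N7, C1, N9 and back to N3. N2, N7 and N9 carry no substituent. The furan is attached to C1 through the ring carbon next to its oxygen. The other carbon next to that oxygen carries a phenyl ring, with a nitro group para to the furan link.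

Two bonds of the ring break: C1-N7 and N3-N2. With both gone, the five ring atoms fall into a two-atom fragment, N2 and N7, and a three-atom fragment, N3, N9 and C1. No pair of atoms is bonded on the product side that was unbonded in the tetrazole. The two-atom fragment is dinitrogen, `[N:2]#[N:7]`, a neutral molecule in which N2-N7 is drawn as a triple bond. The three-atom fragment is the open chain of the nitrile imine, `C[N-:3][N+:9]#[C:1]c1ccc(-c2ccc([N+](=O)[O-])cc2)o1`. In this chain C1 carries the furan at one end and N3 carries the methyl group at the other. C1-N9 is drawn as a triple bond, and N9 stands in the middle, joined to N3. N9 bears a formal positive charge and N3 a formal negative charge, so the chain is neutral overall, as is the tetrazole.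

Each reaction energy is taken between the separate, relaxed molecules of the two sides; one set of geometries, optimised at B3LYP-D3(BJ)/def2-SVP, serves both levels; all energies are electronic energies in the gas phase. From M06-2X/def2-TZVP to ωB97M-V/def2-TZVP this step's reaction energy goes from 22.6 kcal/mol to 25.6 kcal/mol, a shift of +3.0 kcal/mol. Within the class, over 274 counted steps, the shift has a median of +3.6 kcal/mol, eight of ten from +3.0 kcal/mol to +5.4 kcal/mol; among those counted, this step lies at the lower end of that span. On a further step of the class, add 3.6 kcal/mol to the value at M06-2X/def2-TZVP, and the result estimates its reaction energy at ωB97M-V/def2-TZVP, give or take 1.8 kcal/mol, that span's farthest reach from its median; it is the shift's spread that the margin measures: how near either level comes to the true value is another matter. Worked on this step, 22.6 kcal/mol plus 3.6 kcal/mol makes 26.2 kcal/mol; at ωB97M-V/def2-TZVP the calculation gives 25.6 kcal/mol, 0.6 kcal/mol away, inside the margin.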